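The question is which bonds change in the step `N#C[C@H:3]1[C:8](=O)[CH:2]=[C:6]1c1ccccn1>>N#C/[CH:3]=[C:6](\c1ccccn1)[CH:2]=[C:8]=O`, and how high its barrier is.

C8-C3 breaks, C8-C2 rises to a double bond, C6-C3 rises to a double bond, and C2-C6 drops to a single bond. No bond forms between atoms that stand apart in the reactant, no hydrogen leaves its carbon, and neither structure carries a formal charge.

The reactant is a cyclobutenone, and its four-membered ring runs from C3 through C8, C2 and C6 back to C3. C8 is the carbonyl carbon of the ring, and its oxygen stays on it throughout the step. C2 bears one hydrogen and is joined to C6 by the ring double bond. C6 bears the pyridyl group, attached through the pyridine carbon next to the nitrogen. C3 bears the cyano group and one hydrogen, and it is the tetrahedral stereocentre of the reactant.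

With the ring open, the carbons make up a chain that runs from C3 through C6 and C2 to C8 and ends at the oxygen. Drawn as arrows, the electron pair of C8-C3 ends up between C3 and C6, and the pair that makes C2-C6 double ends up between C2 and C8. C8 now carries two double bonds, and C2, C8 and the oxygen make up a ketene unit, so the product is a vinylketene. The cyano group stays on C3 and the pyridyl group stays on C6, and the product is drawn with these two groups on the same side of the C3-C6 double bond.

That settles the bonds, and the height of the barrier comes next.

Energies are electronic, at B3LYP-D3(BJ)/def2-SVP; the barrier is counted from the minimum at the reactant end of the path; each number in a solvent rests on single points at the gas-phase geometries and is set against the gas phase; 0.5 kcal/mol or less counts as about the same. The ring opening has a barrier of 17.0 kcal/mol in the gas phase. In the conductor-like model acetonitrile raises the barrier by 1.4 kcal/mol and toluene raises it by 0.8 kcal/mol. In SMD acetonitrile raises the barrier by 1.9 kcal/mol and toluene raises it by 1.1 kcal/mol. For each solvent the two continuum models, the conductor-like one and SMD, give barriers within 0.5 kcal/mol of each other. The charges are IAO charges. The labelled atoms are C3, C8, C2 and C6, the carbons of the ring as drawn, and the bonds that change at them are C8-C3, C8-C2, C6-C3 and C2-C6. The labelled atoms bear 0.22 e more charge, whatever its sign, at the transition state than at the reactant end of the path. Take 100 steps computed alike whose labelled atoms bear over 0.10 e more charge, signs aside, at the transition state: acetonitrile in the conductor-like model lowers the barrier in 64 of them, leaves it about the same in 20 and raises it in 16; this step is among the 16 with the higher barrier; in SMD acetonitrile raises this step's barrier.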